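`FC(F)(F)[C:4]#[N+:6][O-:2].C1CC1[C:9]#[CH:7]`

Let us begin with the ring of five atoms in which the bonds change, O2, N6, C4, C7 and C9, and write them on the board inside the whole reaction: `FC(F)(F)[C:4]#[N+:6][O-:2].C1CC1[C:9]#[CH:7]>>FC(F)(F)[c:4]1[n:6][o:2][c:9](C2CC2)[cH:7]1`. The step drawn here, read from left to right, is a 1,3-dipolar cycloaddition of a nitrile oxide to an alkyne.

Look at the left side. O2 bears the formal negative charge and N6 the formal positive charge, and C4 carries the trifluoromethyl group. C7 is the alkyne carbon with the hydrogen on it, and C9 is the alkyne carbon with the cyclopropyl group. Two bonds form, C4-C7 and O2-C9, and these close the five-membered ring of the product.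

All of this passes through one saddle point, yet we can quote several barriers for it. Which number do we mean when we say "the barrier"? How far does it move when we change the kind of energy? What happens when the geometries stay and the level changes? And what does a continuum solvent do?

Before any number, we fix our terms: unless something else is named, barriers are counted from the separated molecules and given in electronic energy, in the gas phase, at ωB97M-V/def2-TZVP//B3LYP-D3(BJ)/def2-SVP. On that footing the calculation gives a barrier of 12.3 kcal/mol at ωB97M-V/def2-TZVP//B3LYP-D3(BJ)/def2-SVP in the gas phase, in electronic energy, above the separated molecules.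

Now we walk away from the bare electronic energy, one kind at a time. The first stop is a barrier of 12.6 kcal/mol at ωB97M-V/def2-TZVP//B3LYP-D3(BJ)/def2-SVP in the gas phase, in electronic energy with zero-point energy, above the separated molecules. The second stop is a barrier of 12.4 kcal/mol at ωB97M-V/def2-TZVP//B3LYP-D3(BJ)/def2-SVP in the gas phase, in enthalpy, above the separated molecules. Free energy comes next, and harmonic vibrations give a barrier of 24.1 kcal/mol at ωB97M-V/def2-TZVP//B3LYP-D3(BJ)/def2-SVP in the gas phase, in free energy (harmonic, 1 atm), above the separated molecules.

The treatment of low modes after Grimme lets each vibration's entropy lie between that of a harmonic oscillator and that of a free rotor, the softer the vibration, the closer to the rotor, while zero-point energy and enthalpy stay harmonic. With that treatment we write down a barrier of 25.1 kcal/mol at ωB97M-V/def2-TZVP//B3LYP-D3(BJ)/def2-SVP in the gas phase, in free energy (low modes after Grimme, 1 atm), above the separated molecules.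

The standard state is the last thing we change on this line of the board. Harmonic vibrations then give a barrier of 22.3 kcal/mol at ωB97M-V/def2-TZVP//B3LYP-D3(BJ)/def2-SVP in the gas phase, in free energy (harmonic, 1 M), above the separated molecules. The low-mode treatment gives a barrier of 23.3 kcal/mol at ωB97M-V/def2-TZVP//B3LYP-D3(BJ)/def2-SVP in the gas phase, in free energy (low modes after Grimme, 1 M), above the separated molecules.

Now we hold the structures still and vary the level alone. One set of structures, the saddle point and the minima on both sides as optimised at B3LYP-D3(BJ)/def2-SVP, gives a barrier in electronic energy above the separated molecules in the gas phase of 7.2 kcal/mol at B3LYP-D3(BJ)/def2-SVP, 9.5 kcal/mol at B3LYP-D3(BJ)/def2-TZVP, 9.7 kcal/mol at PBE0-D3(BJ)/def2-TZVP, 12.2 kcal/mol at ωB97X-D/6-311+G(d,p) and 12.3 kcal/mol at ωB97M-V/def2-TZVP. Set against the geometry's own level, in electronic energy in the gas phase, the change from B3LYP-D3(BJ)/def2-SVP to B3LYP-D3(BJ)/def2-TZVP//B3LYP-D3(BJ)/def2-SVP raises the barrier, counted from the separated molecules, by 2.3 kcal/mol. Next on the board, in electronic energy in the gas phase, the change from B3LYP-D3(BJ)/def2-SVP to PBE0-D3(BJ)/def2-TZVP//B3LYP-D3(BJ)/def2-SVP raises the barrier, counted from the separated molecules, by 2.5 kcal/mol. The third comparison we have is this: in electronic energy in the gas phase, the change from B3LYP-D3(BJ)/def2-SVP to ωB97X-D/6-311+G(d,p)//B3LYP-D3(BJ)/def2-SVP raises the barrier, counted from the separated molecules, by 5.0 kcal/mol.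

Last we bring in a continuum solvent. At B3LYP-D3(BJ)/def2-SVP, in electronic energy, a conductor-like polarizable continuum model of acetonitrile in place of the gas phase raises the barrier, counted from the separated molecules, by 1.8 kcal/mol. With the second model of the same solvent, at B3LYP-D3(BJ)/def2-SVP, in electronic energy, the SMD (solvation model based on density) continuum model of acetonitrile in place of the gas phase raises the barrier, counted from the separated molecules, by 1.9 kcal/mol. The other solvent then gets its turn: at B3LYP-D3(BJ)/def2-SVP, in electronic energy, a conductor-like polarizable continuum model of toluene in place of the gas phase moves the barrier, counted from the separated molecules, by 1.0 kcal/mol: the two values count as about the same. Its second model completes the set: at B3LYP-D3(BJ)/def2-SVP, in electronic energy, the SMD (solvation model based on density) continuum model of toluene in place of the gas phase raises the barrier, counted from the separated molecules, by 1.4 kcal/mol.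

Where does the step lead? The step shows a reaction energy of -82.8 kcal/mol at B3LYP-D3(BJ)/def2-SVP in the gas phase, in electronic energy, between the minima at the two ends of the path. It also shows a reaction energy of -88.9 kcal/mol at ωB97M-V/def2-TZVP//B3LYP-D3(BJ)/def2-SVP in the gas phase, in electronic energy, between the minima at the two ends of the path.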